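We have two bonds to deal with in `CC(C)O[C:5]1=[CH:3][CH:7]=[CH:6][C@@:2]1(C)[CH:1]=O>>CC(C)O[C:5]1=[C:2](C)[C@H:6]([CH:1]=O)[CH:7]=[CH:3]1`: C1-C6 forms and C1-C2 breaks. Let us read the board slowly. C1 is the carbon of the formyl group, and it keeps its oxygen and its hydrogen throughout. On the left it hangs on C2, which also carries the methyl group. On the right it sits on C6, which keeps its hydrogen. The ring has five carbons, C2, C3, C5, C6 and C7, and the isopropoxy group stays on C5. C2 and C6 are neighbours in the ring, so the formyl group passes from one ring atom to the adjacent one.

The double bonds have to shift as well. C2-C5 rises to a double bond and C7-C3 rises to a double bond, while C6-C7 drops to a single bond and C3-C5 drops to a single bond. The stereocentre at C2 on the left is gone on the right, and C6 is the stereocentre there.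

The step drawn here, read from left to right, is a [1,5]-sigmatropic shift of an acyl group around a cyclopentadiene ring.

We locate the saddle point and the minima on both sides at B3LYP-D3(BJ)/def2-SVP, and every other level is a single point on those geometries. How high does this saddle point stand above the reactant? How far does that number differ from level to level? And what energy separates the two ends of the path? Here the level is B3LYP-D3(BJ)/def2-SVP in the gas phase, energies are told in electronic energy and a barrier is measured from the reactant at its lowest located minimum, save where something else is named.

We hold the structures still and take the three other levels in turn, asking for the shift at each and leaving the barriers themselves for later. With B3LYP-D3(BJ)/def2-SVP as the reference, B3LYP/6-31G(d)//B3LYP-D3(BJ)/def2-SVP moves the barrier, counted from the reactant at its lowest located minimum, by no more than 0.9 kcal/mol, in electronic energy in the gas phase: the two values count as about the same. For the next level on the board, with B3LYP-D3(BJ)/def2-SVP as the reference, M06-2X/def2-TZVP//B3LYP-D3(BJ)/def2-SVP gives a barrier, counted from the reactant at its lowest located minimum, that is 1.4 kcal/mol higher, in electronic energy in the gas phase. And for the last of the three, with B3LYP-D3(BJ)/def2-SVP as the reference, PBE0-D3(BJ)/def2-TZVP//B3LYP-D3(BJ)/def2-SVP gives a barrier, counted from the reactant at its lowest located minimum, that is 2.0 kcal/mol lower, in electronic energy in the gas phase.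

Those are differences. Now we write the barriers themselves beside them, starting from the geometry's own level and keeping the same order. Level after level on the same structures (the saddle point and the minima on both sides, from B3LYP-D3(BJ)/def2-SVP), the barrier in electronic energy above the reactant at its lowest located minimum in the gas phase reads 22.5 kcal/mol at B3LYP-D3(BJ)/def2-SVP, 21.6 kcal/mol at B3LYP/6-31G(d), 23.9 kcal/mol at M06-2X/def2-TZVP and 20.5 kcal/mol at PBE0-D3(BJ)/def2-TZVP.

That leaves the two ends of the path, the product set against the reactant, and we go through the same four levels once more. We start with a -1.0 kcal/mol reaction energy at B3LYP-D3(BJ)/def2-SVP in the gas phase, in electronic energy, between the reactant and the product, each at its lowest located minimum. Beneath it on the board we write a -2.9 kcal/mol reaction energy at B3LYP/6-31G(d)//B3LYP-D3(BJ)/def2-SVP in the gas phase, in electronic energy, between the reactant and the product, each at its lowest located minimum. The calculation then gives a -1.3 kcal/mol reaction energy at M06-2X/def2-TZVP//B3LYP-D3(BJ)/def2-SVP in the gas phase, in electronic energy, between the reactant and the product, each at its lowest located minimum. The final entry is a -2.7 kcal/mol reaction energy at PBE0-D3(BJ)/def2-TZVP//B3LYP-D3(BJ)/def2-SVP in the gas phase, in electronic energy, between the reactant and the product, each at its lowest located minimum.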